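How high is the barrier to carrying one aromatic ring past another about the bond that joins them? The answer starts from the drawings: `Clc1[c:7]([c:1]([cH:2]cc1)-[n:5]1[c:8](c(n[n:9]1)C(Nc1c(cccc1OCC)C)=O)[CH3:3])[CH3:6]`, molecule A, and `c1cc2ccc(NC(c3c[n:10][n:17](-[c:14]4[n:15]ccc[c:11]4[CH3:13])[c:16]3[CH3:12])=O)nc2cc1`, molecule B. In each drawing a ring nitrogen of a five-membered ring is bonded to a carbon of a six-membered ring, N5-C1 in molecule A and N17-C14 in molecule B. The step, each time, is the passage of two joined aromatic rings through one plane. What is alike at the moving part is the bond itself, from ring nitrogen to ring carbon, with a five-membered ring on one side; that ring holds three nitrogens in molecule A and two in molecule B. What differs is the six-membered ring on the other side: a benzene ring carrying chlorine in molecule A, and a pyridine ring with its nitrogen beside the bond in molecule B. The coordinates and energies come from OrbMol v2, a neural network potential. Four positions flank the bond in each molecule, two on each ring. Next to the axis of molecule A, C7 bears a methyl group, C2 bears a hydrogen, C8 bears a methyl group and N9 is bare. Next to the axis of molecule B, N10 is bare, C16 bears a methyl group, N15 is bare and C11 bears a methyl group. Each five-membered ring also carries an amide group: its nitrogen bears a benzene ring with ethoxy and methyl groups in molecule A, and a fused pair of six-membered rings containing one nitrogen in molecule B. These molecules differ in more than the groups beside the axis. Rotation through the plane sets the edges of the two rings face to face, in a fixed pairing for each drawing. At the saddle point C8 of molecule A faces C2 and N9 faces C7. The twist about N5-C1 of molecule A goes from about 75° at the start to 0° at the saddle point and to about 80° at the end. Where C8 of molecule A passes C2, the nearest approach is H3···H2 at 2.01 Å. Where N9 of molecule A passes C7, N9···H6 closes to 2.44 Å in the transition state. N5-C1 of molecule A is 1.43 Å at the start, 1.44 Å in the transition state and 1.43 Å at the end. Going through the plane brings C16 of molecule B past N15 and N10 past C11. At the saddle point the twist of one ring against the other of molecule B comes to 1°; it is about 50° at the start and about 50° at the end. Where C16 of molecule B passes N15, H12···N15 closes to 2.56 Å at the saddle. On the edge where N10 of molecule B faces C11, the closest contact at the transition state is N10···H13 at 2.53 Å. Each molecule has a single located saddle point here, and others may exist. N17-C14 of molecule B is 1.43 Å at all three points. The potential was built to copy ωB97M-V with def2-TZVPD. The opening question can now be answered for each drawing. The scale is gas-phase electronic energy, from the first minimum. The computation finds a 10.8 kcal/mol barrier for molecule A and a barrier of 3.8 kcal/mol for molecule B. One starting conformer of each molecule was followed. The end of molecule A lies at 0.0 kcal/mol against the start, which counts as level. The end of molecule B lies at 0.0 kcal/mol against the start, which counts as level. Molecule A has the higher barrier, 7.0 kcal/mol above that of molecule B.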